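Note to self: read the groups off the drawing. The step as drawn: `C[N+:3](C)([CH2:6][CH3:1])[CH-:5]C1CC1>>[CH2:1]=[CH2:6].C[N:3](C)[CH2:5]C1CC1`. The step drawn here, read from left to right, is an alpha',beta elimination of a free ammonium ylide over five centres, the ylide carbon taking the beta hydrogen, giving an alkene and a tertiary amine.

Left side, one molecule, `[CH3:1][CH2:6][N+:3](C)(C)[CH-:5]C1CC1`: N3 carries the formal plus charge, two methyl groups and an ethyl group, and C5 next to it carries the formal minus charge, one hydrogen and the cyclopropyl ring. In the ethyl group, C6 is the methylene carbon on N3 and C1 is the methyl end, which holds H1. Right side, two molecules: ethene, `[CH2:1]=[CH2:6]`, made of C1 and C6, and the amine `C[N:3](C)[CH2:5]C1CC1`, which holds N3, C5 and H1 and bears no formal charge. New on the product side is H1-C5, so C5 ends up as a methylene carbon between N3 and the ring. Gone are H1-C1 and C6-N3. C1-C6 rises to a double bond.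

Throughout this class one molecule becomes two; a reaction energy here is the product side's energy less the reactant side's, taken between the separate, relaxed molecules of the two sides; the geometries, the harmonic frequencies and the energies all come from one level, B3LYP-D3(BJ)/def2-SVP in the gas phase. The correction of this step is -3.2 kcal/mol: its reaction energy is -37.1 kcal/mol in electronic energy and -40.3 kcal/mol with zero-point energy. Zero-point energy is what vibrations hold even at absolute zero; two molecules made from one have fewer vibrations together than the one had. Class aside, over 8,144 computed steps in which one molecule becomes two, none larger than 24 non-hydrogen atoms, the corrections centre on a median of -3.8 kcal/mol, with four in five between -5.0 kcal/mol and -2.4 kcal/mol; for any such step of a class not counted here: take 3.8 kcal/mol off its electronic reaction energy; margin 1.4 kcal/mol. In this class by itself 34 steps are counted: a median correction of -3.4 kcal/mol, with four in five from -3.7 kcal/mol to -3.0 kcal/mol; this step lies inside that range. For a further step of the class: take 3.4 kcal/mol off its electronic reaction energy to obtain the one with zero-point energy; margin 0.4 kcal/mol, that range's farthest reach from its median; it is the correction's spread that the margin measures: how accurate the reaction energy is at this level is another matter. The coarser rule, worked on this step, gives -40.9 kcal/mol where the calculation has -40.3 kcal/mol: 0.6 kcal/mol apart, inside the coarser rule's margin of 1.4 kcal/mol. The class's rule, worked likewise: -37.1 kcal/mol less 3.4 kcal/mol gives -40.5 kcal/mol, 0.2 kcal/mol from the computed -40.3 kcal/mol, inside the class's margin of 0.4 kcal/mol; the nearer estimate is the class's.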